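`COC(=O)[c:8]1o[cH:6][cH:1][cH:9]1.C/[N:2]=[CH:4]/C1CC1`

The ring to watch at the saddle point has six reacting atoms: C8, C9, C1 and C6 from one molecule, N2 and C4 from the other, in the reaction `COC(=O)[c:8]1o[cH:6][cH:1][cH:9]1.C/[N:2]=[CH:4]/C1CC1>>COC(=O)[C@@:8]12O[C@@H:6]([CH:1]=[CH:9]1)[N:2](C)[C@@H:4]2C1CC1`. As drawn, from left to right, this step is a hetero-Diels-Alder reaction of a diene with a heterodienophile.

Read the left side as a bench chemist does. `COC(=O)[c:8]1[cH:9][cH:1][cH:6]o1` is a five-membered ring with one oxygen. C8 carries the ester group and is bonded to that oxygen, C6 is bonded to the oxygen on its other side, and C9 and C1 link those two carbons. In `C/[N:2]=[CH:4]/C1CC1`, N2 carries a methyl group, C4 carries the cyclopropyl group, and a double bond joins N2 and C4. Two bonds form, C8-C4 and C6-N2. C4-N2 drops to a single bond. C8-C9 drops to a single bond, and so does C1-C6, while C9-C1 rises to a double bond. In `COC(=O)[C@:8]12[CH:9]=[CH:1][C@H:6](O1)[N:2](C)[C@@H:4]2C1CC1` the oxygen bridges C8 and C6, with the ester group on C8 and the cyclopropyl group on C4. The saddle point found for this step is the exo one.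

A barrier is always a barrier at some level, and anyone planning this step needs to know which one. The saddle point and the minima on both sides were optimised at B3LYP-D3(BJ)/def2-SVP, and every other level is a single point on those geometries. How high is the barrier at the level of the optimisation? What do the three single-point levels give for it? And what do all four give for the energy between the two sides?

The setting, unless another is named: electronic energy, B3LYP-D3(BJ)/def2-SVP, the gas phase, with a barrier measured from the separated molecules. The climb to the saddle point comes out as a 25.4 kcal/mol barrier in electronic energy above the separated molecules at B3LYP-D3(BJ)/def2-SVP in the gas phase. Taking the basis sets in turn, the first single point gives a 26.5 kcal/mol barrier in electronic energy above the separated molecules at ωB97X-D/def2-SVP//B3LYP-D3(BJ)/def2-SVP in the gas phase. The second one gives a 29.2 kcal/mol barrier in electronic energy above the separated molecules at ωB97X-D/6-311+G(d,p)//B3LYP-D3(BJ)/def2-SVP in the gas phase. The third one gives a 31.6 kcal/mol barrier in electronic energy above the separated molecules at ωB97X-D/def2-TZVP//B3LYP-D3(BJ)/def2-SVP in the gas phase.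

Now the two ends of the path. The optimisation's own level gives a 4.2 kcal/mol reaction energy in electronic energy between the separate, relaxed molecules of the two sides at B3LYP-D3(BJ)/def2-SVP in the gas phase. The first single point gives a -2.6 kcal/mol reaction energy in electronic energy between the separate, relaxed molecules of the two sides at ωB97X-D/def2-SVP//B3LYP-D3(BJ)/def2-SVP in the gas phase. The second one gives a 1.3 kcal/mol reaction energy in electronic energy between the separate, relaxed molecules of the two sides at ωB97X-D/6-311+G(d,p)//B3LYP-D3(BJ)/def2-SVP in the gas phase. The third one gives a 3.9 kcal/mol reaction energy in electronic energy between the separate, relaxed molecules of the two sides at ωB97X-D/def2-TZVP//B3LYP-D3(BJ)/def2-SVP in the gas phase.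

How far does each single point stand from the level of the optimisation? Taking the barrier in the same order, in electronic energy in the gas phase, the change from B3LYP-D3(BJ)/def2-SVP to ωB97X-D/def2-SVP//B3LYP-D3(BJ)/def2-SVP raises the barrier, counted from the separated molecules, by 1.1 kcal/mol. For the second single point, in electronic energy in the gas phase, the change from B3LYP-D3(BJ)/def2-SVP to ωB97X-D/6-311+G(d,p)//B3LYP-D3(BJ)/def2-SVP raises the barrier, counted from the separated molecules, by 3.8 kcal/mol. For the third, in electronic energy in the gas phase, the change from B3LYP-D3(BJ)/def2-SVP to ωB97X-D/def2-TZVP//B3LYP-D3(BJ)/def2-SVP raises the barrier, counted from the separated molecules, by 6.2 kcal/mol.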